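Shown `Clc1cccc([N:2]=[N+:5]=[N-:7])c1.C[C:4](C=O)=[CH2:8]>>C[C@@:4]1(C=O)[N:7]=[N:5][N:2](c2cccc(Cl)c2)[CH2:8]1`, the forecaster reasoned that the azide chain would have to bend on its way into a ring and that the two molecules would give up their freedom to move apart. The step drawn here, read from left to right, is a 1,3-dipolar cycloaddition of an azide to an alkene. Partner A is `[N-:7]=[N+:5]=[N:2]c1cccc(Cl)c1`, which bears N2, N5 and N7, and partner B is `[CH2:8]=[C:4](C)C=O`, which bears C4 and C8.

Read the drawing atom by atom. N2 carries the chlorophenyl ring, N5 stands in the middle of the azide chain and N7 is its free end. C4 carries a methyl group and the aldehyde group, and C8 is the bare methylene end of the double bond. Two bonds form, N2-C8 and N7-C4, and they close a five-membered ring of C4, N7, N5, N2 and C8. C8-C4 drops to a single bond. N2-N5 drops to a single bond. C4 ends up bonded to the methyl carbon, the aldehyde carbon, N7 and C8.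

The forecaster thought the aldehyde group would help somewhat by lowering the empty orbital of the alkene. The methyl group on C4 should add a cost at that carbon. From these costs the forecaster judged how high the climb from the complex of the two partners should be. The forecaster reasoned that C8 was open and electron-poor and that N2-C8 should be the shorter of the two new bonds at the saddle point. The forecaster argued that C4 was hemmed in by its two groups and that N7-C4 should stay the longer one. The forecaster expected both forming bonds to stay long next to their final lengths and the alkene to be only partly changed in shape. It concluded that the saddle point should be early.

A chemist reading the result wants three answers: how high the climb is, how long the two new bonds are at the top, and how far along the path the top sits. The calculation comes next.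

The setting, unless another is named: free energy (harmonic, 1 M), ωB97M-V/def2-TZVP//B3LYP-D3(BJ)/def2-SVP, the gas phase, with a barrier measured from the complex of the two partners. The path runs in one stage, with a single imaginary frequency of 369i cm-1 at the saddle point. Start with what the two partners pay to reach the top. The 19.5 kcal/mol of electronic energy to distort partner A, the 9.6 kcal/mol of electronic energy to distort partner B and the electronic interaction energy of -15.6 kcal/mol between them add up to the barrier of 13.5 kcal/mol in electronic energy above the separated molecules at B3LYP-D3(BJ)/def2-SVP in the gas phase. The figure that counts for the step is a 24.7 kcal/mol barrier above the complex of the two partners, in free energy (harmonic, 1 M) at ωB97M-V/def2-TZVP//B3LYP-D3(BJ)/def2-SVP in the gas phase. The blind forecast of 25.0 kcal/mol for the barrier in free energy (harmonic, 1 M) above the complex of the two partners at ωB97M-V/def2-TZVP//B3LYP-D3(BJ)/def2-SVP in the gas phase turned out 0.3 kcal/mol too high, which counts as a hit. Past the top the path runs on to the ring product, with a reaction energy of -19.1 kcal/mol between the minima at the two ends of the path, in free energy (harmonic, 1 M) at ωB97M-V/def2-TZVP//B3LYP-D3(BJ)/def2-SVP in the gas phase.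

Now the top itself, where the two new bonds are still being made. The optimised structure has an N2-C8 distance of 2.06 Å at the transition state. The forecast of 2.10 Å for N2-C8 turned out 0.04 Å too long, which counts as a hit. On the other new bond the saddle point shows an N7-C4 distance of 2.26 Å. The forecast of 2.40 Å for N7-C4 turned out 0.14 Å too long, which counts as a hit. For scale, the finished ring has an N2-C8 distance of 1.46 Å at the product end of the path and an N7-C4 distance of 1.50 Å.

Lengths give one view of the top. The bond orders are of Wiberg's kind, in the IAO basis and the charges are IAO charges, at B3LYP-D3(BJ)/def2-SVP. The two new links carry N2-C8 with a bond order of 0.38 at the transition state and N7-C4 with a bond order of 0.29. In the azide chain stand N2-N5 with a bond order of 1.39 and N7-N5 with a bond order of 2.13, and the old double bond of the alkene shows C8-C4 with a bond order of 1.47. N2-C8 has covered 39% of the way to its product bond order, and N7-C4 has covered 30% of the way to its product bond order. Of the stretching of the two forming bonds in the imaginary mode, N2-C8 makes up 46%. Side by side the two new bonds give a synchronicity of 0.87 at the transition state. The two forming bonds have made 34% of their change in bond order on average at the transition state. Where on the path, then, does the top sit? The blind forecast that the transition state would be early holds: the saddle point is early.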